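The bonds to be made and broken carry their atom labels in the reaction as drawn: `[H]/[N:1]=[CH:6]\CN.C=[CH:2][NH2:8]>>C=[CH:2][NH:1][CH:6](CN)[NH2:8]`. The bonds that change in this step: two carbon-nitrogen bonds form, a carbon-nitrogen bond breaks and a carbon-nitrogen double bond becomes a single bond; the members of its class, steps that start from two molecules, drawn from a public data set and recomputed here, share this pattern. In the steps of one class the same bonds change and the same ones share an atom; the members have at most 10 non-hydrogen atoms. One molecule, `[H]/[N:1]=[CH:6]\CN`, is an imine in which N1 bears one hydrogen and a double bond to C6; C6 bears one hydrogen and an aminomethyl group. The other, `C=[CH:2][NH2:8]`, is vinylamine: C2 bears one hydrogen, a double bond to a methylene end, and the amino nitrogen N8 with its two hydrogens. C6-N8 forms, joining that amino nitrogen to the imine carbon. N1-C2 forms, joining the imine nitrogen to the vinyl carbon. N8-C2 breaks, the bond that held the amino nitrogen on that vinyl carbon. C6-N1 drops to a single bond. These bonds run among C6, N1, C2 and N8, the reacting atoms, which form a ring of four atoms at the saddle point. In the product, `C=[CH:2][NH:1][CH:6](CN)[NH2:8]`, C6 bears N1, N8, one hydrogen and the aminomethyl group; N1 is an amine nitrogen that bears C2, C6 and one hydrogen; C2 bears N1 in place of N8; N8 bears C6 and two hydrogens. One level throughout, B3LYP-D3(BJ)/def2-SVP, geometries and harmonic frequencies included; 298.15 K, ideal gases at 1 atm each; in this class two molecules meet at the saddle point; each barrier is taken from the separated molecules. To the electronic barrier are added the changes in zero-point energy and thermal enthalpy and the entropy term, which is minus the temperature times the change in entropy. This step's barrier is 50.8 kcal/mol in electronic energy and 65.3 kcal/mol in free energy: a correction of +14.5 kcal/mol. At the saddle point the two partners travel and tumble as one body; the free motion that is lost shows in the entropy term, +13.9 kcal/mol by itself. The class is counted over 102 steps: their median correction is +13.9 kcal/mol, and four in five of them fall between +12.0 kcal/mol and +15.1 kcal/mol; the step told here lies inside that range. With 13.9 kcal/mol added, the electronic barrier met the barrier in free energy within 1.9 kcal/mol in at least four of five counted steps; the same serves for a further step of the class. Applied here the rule yields 64.7 kcal/mol, the calculation 65.3 kcal/mol; that leaves 0.6 kcal/mol, which is inside the margin.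

How often such an estimate holds was counted on some computed cases of the class; for further cases it may hold less often.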